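Question: trace the reaction of `C=[N+](C)[N-]C(=O)OC` with `C/C=C/C` along its path, and state where the transition state lies and how high the barrier stands.

Answer: the labelled reaction is `COC(=O)[N-:8][N+:1](C)=[CH2:4].C/[CH:3]=[CH:2]/C>>COC(=O)[N:8]1[N:1](C)[CH2:4][C@@H:3](C)[C@@H:2]1C`. The step drawn here, read from left to right, is a 1,3-dipolar cycloaddition of an azomethine imine to an alkene.

The reactant end holds two molecules. In the azomethine imine `COC(=O)[N-:8][N+:1](C)=[CH2:4]`, N8 carries the negative formal charge and a methoxycarbonyl group, and it is bonded to N1. N1 carries the positive formal charge and a methyl group, and a double bond joins it to the methylene end, C4. In the alkene `C/[CH:3]=[CH:2]/C`, a double bond joins C3 to C2, and each of these two carbons bears a methyl group, the two groups trans across the double bond.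

In the drawing, C4 becomes joined to C3 and N8 to C2, so a ring closes. Two bonds form, C4-C3 and N8-C2. C4-N1 drops to a single bond, and C3-C2 drops to a single bond. The product `COC(=O)N1[C@@H](C)[C@H](C)CN1C` carries no formal charges. It holds a ring of five atoms, two of them nitrogen and three of them carbon, with the methoxycarbonyl group on one ring nitrogen and a methyl group on the other.

What remains open is where the transition state lies, how high the barrier stands and what the two pairs of reacting atoms measure on the way. What follows is electronic energy at B3LYP-D3(BJ)/def2-SVP in the gas phase, with each barrier counted from the complex of the two partners, wherever nothing else is named. The charges are IAO charges and the bond orders are of Wiberg's kind, in the IAO basis. Along the path the bonds change in one stage.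

Take the two pairs of atoms that the new bonds join, C4 with C3 and N8 with C2. Once 2% of the stretch of the path in which the bonds change lies behind, the electronic energy at B3LYP-D3(BJ)/def2-SVP in the gas phase has come to 2.9 kcal/mol above the complex of the two partners; C4-C3 measures 2.79 Å (bond order 0.06), N8-C2 measures 2.63 Å (0.06).

Where does the transition state lie? The transition state lies at 40% of the stretch of the path in which the bonds change. What do the same two pairs of atoms show there? Once 40% of the stretch of the path in which the bonds change lies behind, the electronic energy at B3LYP-D3(BJ)/def2-SVP in the gas phase has come to 8.3 kcal/mol above the complex of the two partners; C4-C3 measures 2.22 Å (bond order 0.35), N8-C2 measures 2.31 Å (0.25). How far have the bond changes come at this point? Judged by how far the bond changes have come at the transition state, 30% on average (under 40% early, over 60% late), the transition state is early; the per cent of the stretch says where it lies on the way, which is another measure.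

How high is the barrier? The calculation gives a barrier that comes to 8.3 kcal/mol in electronic energy above the complex of the two partners at B3LYP-D3(BJ)/def2-SVP in the gas phase. Beside it stands a barrier that comes to 12.2 kcal/mol in electronic energy above the complex of the two partners at ωB97M-V/def2-TZVP//B3LYP-D3(BJ)/def2-SVP in the gas phase.

Now return to C4-C3 and N8-C2 toward the close of the stretch. Once 99% of the stretch of the path in which the bonds change lies behind, the electronic energy at B3LYP-D3(BJ)/def2-SVP in the gas phase has come to 28.9 kcal/mol below the complex of the two partners; C4-C3 measures 1.56 Å (bond order 0.96), N8-C2 measures 1.65 Å (0.86).

The point at 99% of that stretch is not the path's end: its energy stands 11.5 kcal/mol above the minimum at the product end of the path. The step carries a reaction energy that comes to -40.4 kcal/mol in electronic energy between the minima at the two ends of the path at B3LYP-D3(BJ)/def2-SVP in the gas phase.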